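What the forecaster thought on seeing `O=[N+]([O-])c1cccc([C:4]([CH:8]=[C:3]=[O:1])=[O:6])c1.FC(F)(F)[CH:7]=[O:9]>>O=[N+]([O-])c1cccc([C:4]2=[CH:8][C:3](=[O:1])[O:9][C@@H:7](C(F)(F)F)[O:6]2)c1` was that the chain O6, C4, C8, C3 should act as the four-atom component and that the aldehyde carbonyl should act as the two-atom partner. As drawn, from left to right, this step is a [4+2] cycloaddition of an alpha-oxoketene with a carbonyl compound to a 1,3-dioxin-4-one. Partner A is `[O:1]=[C:3]=[CH:8][C:4](=[O:6])c1cccc([N+](=O)[O-])c1`, which bears O1, C3, C4, O6 and C8, and partner B is `[O:9]=[CH:7]C(F)(F)F`, which bears C7 and O9. C3 is the central carbon of the ketene unit, bonded to O1 and C8, while C4 carries O6 and the aryl ring. C7 carries O9 and the trifluoromethyl group. Two bonds form, O6-C7 and C3-O9. The product holds a six-membered ring. In it C4-C8 rises to a double bond, while O6-C4, C8-C3 and C7-O9 each drop to a single bond.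

The forecaster reasoned that C3 should be strongly electrophilic and that O9 should be the most nucleophilic site of partner B. It reasoned that C3-O9 should therefore lead and should be the more developed of the two new bonds at the transition state. The forecaster thought O6-C7 should be the complementary interaction, between the ketone oxygen and the aldehyde carbon. The trifluoromethyl group on C7 was thought to make that carbon unusually electrophilic. That should bring O6-C7 forward and keep the difference between the two bonds moderate. The forecaster expected the partners to react readily once they had formed their complex. It judged that bond formation would be partial at both ends and that the aldehyde carbonyl would be only moderately stretched. The forecaster concluded that the transition state should lie at the centre of the path.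

Turning to the calculation, unless something else is named, an energy here is an electronic energy at ωB97M-V/def2-TZVP on geometries from B3LYP-D3(BJ)/def2-SVP in the gas phase, and a barrier is counted from the complex of the two partners. The saddle point between the two ends of the path has a single imaginary frequency of 154i cm-1. The climb to it comes out as a 10.1 kcal/mol barrier in electronic energy above the complex of the two partners at ωB97M-V/def2-TZVP//B3LYP-D3(BJ)/def2-SVP in the gas phase. The blind forecast of 13.0 kcal/mol for the barrier in electronic energy above the complex of the two partners at ωB97M-V/def2-TZVP//B3LYP-D3(BJ)/def2-SVP in the gas phase lies 2.9 kcal/mol over the calculated value. On what it costs to reach that point, the electronic distortion energy of partner A at B3LYP-D3(BJ)/def2-SVP in the gas phase, 10.0 kcal/mol, is larger than that of partner B, 3.2 kcal/mol. Set beside these two costs stands an electronic interaction energy of -16.0 kcal/mol between the two distorted partners at the transition state at B3LYP-D3(BJ)/def2-SVP in the gas phase. Beyond the saddle point comes a reaction energy in electronic energy between the minima at the two ends of the path at ωB97M-V/def2-TZVP//B3LYP-D3(BJ)/def2-SVP in the gas phase that comes to -25.8 kcal/mol.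

Now the geometry of the saddle point. The optimised structure has O6-C7 measuring 2.07 Å at the transition state. The forecast of 2.10 Å for O6-C7 is 0.03 Å longer than the calculated value and counts as a hit. The other new contact appears with C3-O9 measuring 2.16 Å. The forecast of 1.75 Å for C3-O9 is 0.41 Å shorter than the calculated value. The ring closes with O6-C7 measuring 1.41 Å at the product end of the path and C3-O9 measuring 1.39 Å.

How far have the bonds come at that point? By bond order is meant the Wiberg bond order in the IAO basis, by charge the IAO charge, at B3LYP-D3(BJ)/def2-SVP. The saddle point carries a bond order of 0.22 for O6-C7 at the transition state and a bond order of 0.16 for C3-O9. The forecast that C3-O9 would lead does not hold: by length and by bond order, O6-C7 is slightly ahead. Partner A has given up 0.05 e of charge at the transition state, and partner B has taken up 0.05 e of charge at the transition state. In the motion across the saddle point, of the stretching of the two forming bonds in the imaginary mode, C3-O9 makes up 67%. O6-C7 has made 21% of its change in bond order at the transition state, and C3-O9 has made 17% of its change in bond order. On average the two forming bonds stand at 19% of their change in bond order. The blind forecast that the transition state would be central does not hold: this is an early transition state.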